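The ring in which the bonds change has five atoms at the saddle point of `N#CC[N:4]=[N+:6]=[N-:3].C[C:1]#[C:8]c1ccoc1>>C[c:1]1[n:3][n:6][n:4](CC#N)[c:8]1-c1ccoc1`: N4, N6 and N3 of the azide, and C1 and C8 of the alkyne. As drawn, from left to right, this step is a 1,3-dipolar cycloaddition of an azide to an alkyne. On the left, N4 carries a methylene group that bears the cyano group, and N3 is the terminal nitrogen of the chain. C1 carries a methyl group and C8 carries the furan ring. Two bonds form, N4-C8 and N3-C1, and they close a five-membered ring in the product, which keeps the methyl group on C1 and the furan ring on C8.

The saddle point and the minima on both sides were optimised at B3LYP-D3(BJ)/def2-SVP, and every further level discussed in this case is a single point on those geometries. How high is the barrier on these structures, how large is the reaction energy, and what number does each further level give for the same saddle point? The level is B3LYP-D3(BJ)/def2-SVP in the gas phase, the energies are given in electronic energy and a barrier is counted from the separated molecules, unless something else is named. For the climb to the saddle point, the calculation gives a 13.3 kcal/mol barrier at B3LYP-D3(BJ)/def2-SVP in the gas phase, in electronic energy, above the separated molecules. The step as a whole comes to a -72.9 kcal/mol reaction energy at B3LYP-D3(BJ)/def2-SVP in the gas phase, in electronic energy, between the separate, relaxed molecules of the two sides.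

Two of the further levels use one functional with two basis sets, and we take these in turn. The first of them yields an 18.5 kcal/mol barrier at M06-2X/6-311+G(d,p)//B3LYP-D3(BJ)/def2-SVP in the gas phase, in electronic energy, above the separated molecules. For the whole step, this level has a -72.3 kcal/mol reaction energy at M06-2X/6-311+G(d,p)//B3LYP-D3(BJ)/def2-SVP in the gas phase, in electronic energy, between the separate, relaxed molecules of the two sides. From B3LYP-D3(BJ)/def2-SVP to M06-2X/6-311+G(d,p)//B3LYP-D3(BJ)/def2-SVP the barrier, counted from the separated molecules, rises by 5.2 kcal/mol; both barriers are in electronic energy in the gas phase. With the second basis set, the same saddle point carries a 21.9 kcal/mol barrier at M06-2X/def2-TZVP//B3LYP-D3(BJ)/def2-SVP in the gas phase, in electronic energy, above the separated molecules. The whole step stands at a -68.9 kcal/mol reaction energy at M06-2X/def2-TZVP//B3LYP-D3(BJ)/def2-SVP in the gas phase, in electronic energy, between the separate, relaxed molecules of the two sides. From B3LYP-D3(BJ)/def2-SVP to M06-2X/def2-TZVP//B3LYP-D3(BJ)/def2-SVP the barrier, counted from the separated molecules, rises by 8.6 kcal/mol; both barriers are in electronic energy in the gas phase.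

Two other functionals remain, one with each of those basis sets. The single point with the first basis set comes out as an 18.3 kcal/mol barrier at ωB97X-D/6-311+G(d,p)//B3LYP-D3(BJ)/def2-SVP in the gas phase, in electronic energy, above the separated molecules. Its figure for the whole step is a -74.4 kcal/mol reaction energy at ωB97X-D/6-311+G(d,p)//B3LYP-D3(BJ)/def2-SVP in the gas phase, in electronic energy, between the separate, relaxed molecules of the two sides. From B3LYP-D3(BJ)/def2-SVP to ωB97X-D/6-311+G(d,p)//B3LYP-D3(BJ)/def2-SVP the barrier, counted from the separated molecules, rises by 5.0 kcal/mol; both barriers are in electronic energy in the gas phase. The last single point, with the second basis set, amounts to an 18.7 kcal/mol barrier at ωB97M-V/def2-TZVP//B3LYP-D3(BJ)/def2-SVP in the gas phase, in electronic energy, above the separated molecules. Across the whole step it stands at a -73.0 kcal/mol reaction energy at ωB97M-V/def2-TZVP//B3LYP-D3(BJ)/def2-SVP in the gas phase, in electronic energy, between the separate, relaxed molecules of the two sides. From B3LYP-D3(BJ)/def2-SVP to ωB97M-V/def2-TZVP//B3LYP-D3(BJ)/def2-SVP the barrier, counted from the separated molecules, rises by 5.4 kcal/mol; both barriers are in electronic energy in the gas phase.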